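For the step `CN(C)C(=O)[CH:5]=[N+:1]=[N-:3].C[C:6]#[C:2]c1ccco1>>CN(C)C(=O)[C@@H:5]1[N:1]=[N:3][C:2](c2ccco2)=[C:6]1C`, what barrier does each level of theory give on a fixed set of optimised structures, and how far does each stand from the barrier at the level where those structures were found?

The ring of reacting atoms at the saddle point has five members: C5, N1, N3, C2 and C6. Two bonds form in it. C5-C6 closes between the diazo carbon, which carries the dimethylamide group, and the alkyne carbon with the methyl group. N3-C2 closes between the terminal nitrogen and the alkyne carbon that carries the furan ring. C5-N1 drops to a single bond, and C6-C2, drawn triple on the left, is drawn double in the product. At the saddle point the non-reacting carbonyl group on C5 is s-trans, its oxygen on the side of its bond to C5 away from the double bond C5-N1.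

As drawn, from left to right, this step is a 1,3-dipolar cycloaddition of a diazo compound to an alkyne.

The saddle point and the minima on both sides were optimised at B3LYP-D3(BJ)/def2-SVP, and every other level here is a single point on those structures. What barrier does the optimisation level give, what do the single points give, and what becomes of the reaction energy?

Throughout, unless something else is named, an energy here is an electronic energy at B3LYP-D3(BJ)/def2-SVP in the gas phase and a barrier is counted from the separated molecules. The calculation starts from a barrier that comes to 16.5 kcal/mol above the separated molecules, in electronic energy at B3LYP-D3(BJ)/def2-SVP in the gas phase. A change of basis set gives a barrier that comes to 14.4 kcal/mol above the separated molecules, in electronic energy at B3LYP-D3(BJ)/6-31G(d)//B3LYP-D3(BJ)/def2-SVP in the gas phase. The next single point has a barrier that comes to 18.9 kcal/mol above the separated molecules, in electronic energy at PBE0-D3(BJ)/def2-TZVP//B3LYP-D3(BJ)/def2-SVP in the gas phase. Two levels remain. One of them yields a barrier that comes to 21.3 kcal/mol above the separated molecules, in electronic energy at ωB97M-V/def2-TZVP//B3LYP-D3(BJ)/def2-SVP in the gas phase. The other yields a barrier that comes to 20.1 kcal/mol above the separated molecules, in electronic energy at ωB97X-D/def2-SVP//B3LYP-D3(BJ)/def2-SVP in the gas phase.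

Now the reaction energies, taken in the same order. For the whole step the optimised structures have a reaction energy of -51.1 kcal/mol between the separate, relaxed molecules of the two sides, in electronic energy at B3LYP-D3(BJ)/def2-SVP in the gas phase. The first single point has a reaction energy of -54.1 kcal/mol between the separate, relaxed molecules of the two sides, in electronic energy at B3LYP-D3(BJ)/6-31G(d)//B3LYP-D3(BJ)/def2-SVP in the gas phase. The second has a reaction energy of -53.7 kcal/mol between the separate, relaxed molecules of the two sides, in electronic energy at PBE0-D3(BJ)/def2-TZVP//B3LYP-D3(BJ)/def2-SVP in the gas phase. The third has a reaction energy of -51.7 kcal/mol between the separate, relaxed molecules of the two sides, in electronic energy at ωB97M-V/def2-TZVP//B3LYP-D3(BJ)/def2-SVP in the gas phase. The fourth has a reaction energy of -56.4 kcal/mol between the separate, relaxed molecules of the two sides, in electronic energy at ωB97X-D/def2-SVP//B3LYP-D3(BJ)/def2-SVP in the gas phase.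

How far, then, does each barrier stand from that of the optimisation level? Taking the levels in the same order, set against B3LYP-D3(BJ)/def2-SVP, B3LYP-D3(BJ)/6-31G(d)//B3LYP-D3(BJ)/def2-SVP lowers the barrier, counted from the separated molecules, by 2.1 kcal/mol; both barriers are in electronic energy in the gas phase. Next, set against B3LYP-D3(BJ)/def2-SVP, PBE0-D3(BJ)/def2-TZVP//B3LYP-D3(BJ)/def2-SVP raises the barrier, counted from the separated molecules, by 2.4 kcal/mol; both barriers are in electronic energy in the gas phase. Then, set against B3LYP-D3(BJ)/def2-SVP, ωB97M-V/def2-TZVP//B3LYP-D3(BJ)/def2-SVP raises the barrier, counted from the separated molecules, by 4.8 kcal/mol; both barriers are in electronic energy in the gas phase. Finally, set against B3LYP-D3(BJ)/def2-SVP, ωB97X-D/def2-SVP//B3LYP-D3(BJ)/def2-SVP raises the barrier, counted from the separated molecules, by 3.6 kcal/mol; both barriers are in electronic energy in the gas phase.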